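What could the forecaster see, and what not? It saw the two reactants, `C[CH:3]=[C:9](O)O` and `C=[CH:8][NH:6]C`, and the one product, `C=[CH:8][C@@H:3](C)[C:9](O)(O)[NH:6]C`. It was told which bonds change, and it saw no number of the calculation.

What do the drawn structures say by themselves? C8-C3 forms and N6-C9 forms, while N6-C8 breaks. In the reactant C3 and C9 share a double bond, C9 bears two hydroxyl groups and C3 bears a methyl group. In the other reactant N6 bears a methyl group and the vinyl carbon C8. In the product C8 is bonded to C3, and N6 is bonded to C9. The four reacting atoms C3, C9, N6 and C8 form a ring of four atoms at the transition state.

How high did the forecaster think the barrier would be? The forecaster reasoned that a sigma bond and a pi bond exchanged in a four-centre arrangement would find no favourable orbital support. It reasoned that the bond between the vinylic carbon and the nitrogen should be costly to break, since it thought the lone pair on nitrogen would strengthen that bond through conjugation with the vinyl group. The forecaster judged that polarity would bring mixed help. It thought that attack of N6 on C9 should be reasonable. It reasoned that both reactants would be rich in electrons, so that charge transfer should stabilise the transition state only weakly. The forecaster expected a very high barrier.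

What geometry did it picture? The forecaster pictured N6 moved toward C9 while the vinyl group shifted from N6 to C3. It expected N6-C8 to be clearly stretched. It expected the C8-C3 contact to be fairly long still. The forecaster thought both changes would be roughly evenly advanced, and it concluded that the transition state should be central.

The energies are electronic energies at B3LYP-D3/TZVP in the gas phase, each side as the set optimised it, each molecule on its own: the energies and the saddle point come from the RGD1 data set, which assigned the saddle point to this reaction with a trained classifier and reports no path followed from it at a DFT level. Ours are the bond orders (Wiberg, IAO basis) and the IAO charges, at B3LYP-D3(BJ)/def2-SVP on the set's geometries.

What does the new carbon-carbon contact look like? The optimised saddle point has a C8-C3 distance of 2.07 Å at the transition state. For this contact, the forecast of 2.05 Å for C8-C3 came out 0.02 Å too short, which counts as a hit.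

And the bond that breaks? The same geometry shows an N6-C8 distance of 1.52 Å. The forecast of 1.75 Å for N6-C8 came out 0.23 Å too long.

Where does the nitrogen stand with respect to its two carbon neighbours? In the four-membered ring, N6-C9 at the transition state, 1.64 Å, is longer than N6-C8, 1.52 Å. The bond orders add that the bond order of N6-C9 at the transition state, 0.70, is larger than that of C8-C3, 0.44.

How far has each bond come? On the two bonds that form: N6-C9 has made 69% of its change in bond order at the transition state, and C8-C3 has made 43% of its change in bond order. For the one that breaks, N6-C8 has made 26% of its change in bond order. The changes are thus less evenly advanced than the forecaster expected, with N6-C9 ahead of the other two bonds. The bond marked by its computed order alone appears as C9-C3 with a bond order of 1.07. Over the set, the three forming and breaking bonds have made 46% of their change in bond order on average, and the calculation assigns a synchronicity of 0.75 at the transition state. As to the position of the saddle point, the blind forecast that the transition state would be central holds: the saddle point is central.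

What are the energies? Between the reactants and the product the calculation finds a -20.3 kcal/mol reaction energy. The way back has a 79.0 kcal/mol reverse barrier above the product. In the forward direction the computed result is a barrier above the separate reactants that comes to 58.7 kcal/mol. On this height, the blind forecast of 68.0 kcal/mol for the barrier came out 9.3 kcal/mol too high.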